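How high is the barrier of this step, and how far does that number differ from one level of theory to another?

Look at the ring of atoms in which the bonds change: at the saddle point of `Cc1ccc([N:2]=[N+:4]=[N-:9])cc1.[CH2:8]=[CH2:5]>>Cc1ccc([N:2]2[N:4]=[N:9][CH2:5][CH2:8]2)cc1` it has five members, N2, N4, N9, C5 and C8. As drawn, from left to right, this step is a 1,3-dipolar cycloaddition of an azide to an alkene.

Read the left side of the arrow. In the azide `Cc1ccc([N:2]=[N+:4]=[N-:9])cc1`, N2 carries the benzene ring with its methyl group, N4 stands in the middle of the three-nitrogen chain with a formal positive charge, and N9 at the end of the chain bears a formal negative charge. The partner `[CH2:8]=[CH2:5]` is two methylene ends joined by a double bond. Two bonds form, N2-C8 and N9-C5, and they tie the ends of the chain to the two carbons. C8-C5 drops to a single bond, and N2-N4 drops to a single bond as well. The product `Cc1ccc([N:2]2[CH2:8][CH2:5][N:9]=[N:4]2)cc1` has a five-membered ring of three nitrogens and two carbons, with the benzene ring on N2.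

The saddle point and the minima on both sides were optimised at B3LYP-D3(BJ)/def2-SVP, and every other level is a single point on those geometries. What barrier does each level give on these structures? How far does each number stand from the value at the geometry's own level?

To fix the terms, here the level is B3LYP-D3(BJ)/def2-SVP in the gas phase, energies are told in electronic energy and a barrier is measured from the separated molecules, save where something else is named. On that footing the calculation gives a barrier of 13.2 kcal/mol at B3LYP-D3(BJ)/def2-SVP in the gas phase, in electronic energy, above the separated molecules. Staying with the same functional and changing the basis set leads to a barrier of 16.5 kcal/mol at B3LYP-D3(BJ)/def2-TZVP//B3LYP-D3(BJ)/def2-SVP in the gas phase, in electronic energy, above the separated molecules. A change of functional, back on the opening basis set, brings a barrier of 12.8 kcal/mol at PBE0-D3(BJ)/def2-SVP//B3LYP-D3(BJ)/def2-SVP in the gas phase, in electronic energy, above the separated molecules. That second functional with the second basis set yields a barrier of 15.3 kcal/mol at PBE0-D3(BJ)/def2-TZVP//B3LYP-D3(BJ)/def2-SVP in the gas phase, in electronic energy, above the separated molecules. The last level has a functional and a basis set of its own, and there the result is a barrier of 18.3 kcal/mol at ωB97X-D/6-311+G(d,p)//B3LYP-D3(BJ)/def2-SVP in the gas phase, in electronic energy, above the separated molecules.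

Now the other end of the path, with the levels in the same order. The geometry's own level has a -29.0 kcal/mol reaction energy at B3LYP-D3(BJ)/def2-SVP in the gas phase, in electronic energy, between the separate, relaxed molecules of the two sides. Next comes a -22.6 kcal/mol reaction energy at B3LYP-D3(BJ)/def2-TZVP//B3LYP-D3(BJ)/def2-SVP in the gas phase, in electronic energy, between the separate, relaxed molecules of the two sides. The third level brings a -37.1 kcal/mol reaction energy at PBE0-D3(BJ)/def2-SVP//B3LYP-D3(BJ)/def2-SVP in the gas phase, in electronic energy, between the separate, relaxed molecules of the two sides. The fourth yields a -32.6 kcal/mol reaction energy at PBE0-D3(BJ)/def2-TZVP//B3LYP-D3(BJ)/def2-SVP in the gas phase, in electronic energy, between the separate, relaxed molecules of the two sides. The last level closes the series with a -32.0 kcal/mol reaction energy at ωB97X-D/6-311+G(d,p)//B3LYP-D3(BJ)/def2-SVP in the gas phase, in electronic energy, between the separate, relaxed molecules of the two sides.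

What separates each barrier from the value at the geometry's own level? Take the levels once again in the same order. For the change of basis set, going from B3LYP-D3(BJ)/def2-SVP to B3LYP-D3(BJ)/def2-TZVP//B3LYP-D3(BJ)/def2-SVP, in electronic energy in the gas phase, raises the barrier, counted from the separated molecules, by 3.3 kcal/mol. For the change of functional, going from B3LYP-D3(BJ)/def2-SVP to PBE0-D3(BJ)/def2-SVP//B3LYP-D3(BJ)/def2-SVP, in electronic energy in the gas phase, moves the barrier, counted from the separated molecules, by 0.4 kcal/mol: the two values count as about the same. For both changes at once, going from B3LYP-D3(BJ)/def2-SVP to PBE0-D3(BJ)/def2-TZVP//B3LYP-D3(BJ)/def2-SVP, in electronic energy in the gas phase, raises the barrier, counted from the separated molecules, by 2.1 kcal/mol. And for the last level, going from B3LYP-D3(BJ)/def2-SVP to ωB97X-D/6-311+G(d,p)//B3LYP-D3(BJ)/def2-SVP, in electronic energy in the gas phase, raises the barrier, counted from the separated molecules, by 5.1 kcal/mol.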